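A: Start from the drawing, `CCO[C@@H:7](C)[C:1](=O)[CH:6]=[N+:8]=[N-:3]`. C1 is a carbonyl carbon. On one side it carries C7, a stereocentre that bears a methyl group, an ethoxy group and a hydrogen. On the other side it carries C6, which holds one hydrogen and the diazo unit N8-N3.

B: And the products?

A: They are `CCO[C@@H:7](C)[CH:6]=[C:1]=O` and `[N:8]#[N:3]`. In the ketene, C7 is attached to C6, and C1 keeps its oxygen as the terminal carbon. So C7 moves from one carbon to its neighbour. C7-C6 forms. C7-C1 breaks. C6-N8 breaks, and the two nitrogen atoms leave as dinitrogen.

B: Then three bonds are made or broken as drawn. What is open? Does the nitrogen go while C7 still sits on C1, or does C7 travel as the nitrogen goes? Where on the way does the saddle point stand? How high is it?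

A: Those are the questions. Two conventions before any figure. For the bonding measures, the charges are IAO charges and the bond orders are of Wiberg's kind, in the IAO basis. For the energies, barriers are counted from the minimum at the reactant end of the path; unless something else is named they are given in electronic energy, in the gas phase, at B3LYP-D3(BJ)/def2-SVP.

B: Begin at the reactant end. Where do C7, C1, C6 and N8 stand as the stretch opens?

A: In the calculation, at 1% of the stretch of the path in which the bonds change the electronic energy at B3LYP-D3(BJ)/def2-SVP in the gas phase is 15.7 kcal/mol above the minimum at the reactant end of the path, with C7-C6 at 2.53 Å (bond order 0.01), C7-C1 at 1.57 Å (0.89), C6-N8 at 1.45 Å (1.17).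

B: Now the sequence. Is there a verdict on the departing nitrogen against the migrating carbon?

A: There is, for each of the two bonds at C7. Along the path C6-N8 changes before C7-C6. Likewise, along the path C6-N8 changes before C7-C1.

B: Can that be tied to places on the path?

A: For the bond to nitrogen, C6-N8 reaches half of its change at 17% of the stretch of the path in which the bonds change. For the old bond of the migrating carbon, C7-C1 reaches half of its change at 51% of that stretch; for its new one, C7-C6 reaches half of its change at 65% of that stretch.

B: Is there any pause along the way, a second act?

A: As computed, the path has a single stage.

B: Then the saddle point. Where does it lie?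

A: On this path the transition state comes at 32% of the stretch of the path in which the bonds change, and judged by how far the bond changes have come, the transition state is early.

B: What do the three bonds look like there?

A: At the top, at 32% of the stretch of the path in which the bonds change the electronic energy at B3LYP-D3(BJ)/def2-SVP in the gas phase is 43.4 kcal/mol above the minimum at the reactant end of the path, with C7-C6 at 2.27 Å (bond order 0.15), C7-C1 at 1.65 Å (0.71), C6-N8 at 2.06 Å (0.29).

B: So that is the height at the level of the geometry. State it as the barrier, and give the second level beside it.

A: The optimised path has a 43.4 kcal/mol barrier in electronic energy above the minimum at the reactant end of the path at B3LYP-D3(BJ)/def2-SVP in the gas phase. The single-point refinement yields a 36.3 kcal/mol barrier in electronic energy above the minimum at the reactant end of the path at ωB97M-V/def2-TZVP//B3LYP-D3(BJ)/def2-SVP in the gas phase.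

B: One more look, beyond the saddle point. The thing to watch is C7 between its two carbons, and how distant N8 is from C6. What stands there?

A: Toward the product end, at 76% of the stretch of the path in which the bonds change the electronic energy at B3LYP-D3(BJ)/def2-SVP in the gas phase is 18.6 kcal/mol above the minimum at the reactant end of the path, with C7-C6 at 1.86 Å (bond order 0.64), C7-C1 at 2.08 Å (0.18), C6-N8 at 2.75 Å (0.01).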